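On the alkyne side of `c1n[cH:8][n:1][n:2][cH:3]1.COB(OC)[C:6]#[CH:5]>>COB(OC)[c:6]1[cH:8]nc[cH:3][cH:5]1.[N:2]#[N:1]`, C6 carries a boron atom with two methoxy groups, C5 carries a hydrogen, and a triple bond joins these two carbons. The step drawn here, read from left to right, is a Diels-Alder reaction of a triazine or pyridazine with an alkyne in which dinitrogen leaves in the same kinetic step. From the saddle point the path followed at this level leads down to the aromatic ring and dinitrogen and passes the bicyclic adduct's geometry without stopping at a minimum. The triazine is a ring of six atoms, three of them nitrogen. In that ring N1 and N2 are bonded to each other, C3 sits on N2 and C8 sits on N1, and each of these two carbons carries a hydrogen. The other neighbour of C8 is the ring's third nitrogen, and the other neighbour of C3 is a ring carbon with its own hydrogen. The product side holds two molecules. One is dinitrogen, made up of N1 and N2. The other is a pyridine ring with the boron atom and its two methoxy groups on C6. The new bonds in that ring are C3-C5 and C8-C6, both between carbons. C3-N2 and N1-C8 are gone. C6 has C5 and C8 as its ring neighbours, and C8 stands between C6 and the ring nitrogen, which is the triazine's third nitrogen.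

All energies are electronic energies in the gas phase; by reaction energy is meant the difference between the separate, relaxed molecules of the two sides; one set of geometries, optimised at B3LYP-D3(BJ)/def2-SVP, serves both levels. At B3LYP/def2-SVP this step's reaction energy is -90.1 kcal/mol; at B3LYP-D3(BJ)/def2-SVP it is -93.4 kcal/mol; the shift is -3.3 kcal/mol. Within the class, over 156 counted steps, the shift has its median at -3.9 kcal/mol; -5.6 kcal/mol to -2.8 kcal/mol holds eight of ten; this step, one of those counted, lies inside that span. For a further step in this class, its reaction energy at B3LYP/def2-SVP less 3.9 kcal/mol stands for the one at B3LYP-D3(BJ)/def2-SVP, allowing 1.7 kcal/mol, that span's farthest reach from its median; such a margin covers the move from one level to the other and says nothing of the error left at the second. This step by the rule: -90.1 kcal/mol less 3.9 kcal/mol comes to -94.0 kcal/mol, against -93.4 kcal/mol at B3LYP-D3(BJ)/def2-SVP; the difference, 0.6 kcal/mol, is inside the margin.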